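Look first at what sits on the reacting atoms in this drawing: `C[C:4](=O)[OH:7].C[CH2:9]C>>C[C:4](=O)[CH:9](C)C.[OH2:7]`. The class of this step gathers steps that start from two molecules, drawn from a public data set and recomputed alike, in each of which, as here, a carbon-carbon bond forms, a hydrogen-oxygen bond forms, a carbon-hydrogen bond breaks and a carbon-oxygen bond breaks. The class takes in which changing bonds share an atom and leaves out all else in a structure; in size the members go up to 10 non-hydrogen atoms.

What are you looking at on the left? One partner is acetic acid, `C[C:4](=O)[OH:7]`. Its carboxyl carbon C4 bears a methyl group, a doubly bonded oxygen and the hydroxyl oxygen O7, which carries one hydrogen of its own. The other partner is propane, `C[CH2:9]C`. Its central carbon C9 bears two methyl groups, one hydrogen that plays no part and the reacting hydrogen H9.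

Which bonds change? On propane the C9-H9 bond breaks, and on the acid the C4-O7 bond breaks. The H9-O7 bond forms, and the C9-C4 bond forms. What do the reacting atoms make at the saddle point? They form a ring of four atoms.

And what stands on the right? In the ketone `C[C:4](=O)[CH:9](C)C`, C4 bears its methyl group, its doubly bonded oxygen and C9, and C9 bears two methyl groups, one hydrogen and C4. O7 now bears the former H9 and its own hydrogen, as water, `O`.

Geometries from B3LYP-D3(BJ)/def2-SVP; on them electronic energies in the gas phase, barriers from the separated molecules. Between B3LYP/def2-SVP and B3LYP-D3(BJ)/def2-SVP this step's barrier moves by -6.1 kcal/mol: from 80.7 kcal/mol to 74.6 kcal/mol. Its class, 72 steps computed alike, has a median of -5.5 kcal/mol for that change, with eight of ten from -7.0 kcal/mol to -4.1 kcal/mol: this step lies inside that span. Take the barrier at B3LYP/def2-SVP of a next step computed alike and add the median of its class; the barrier at B3LYP-D3(BJ)/def2-SVP should lie within 1.5 kcal/mol of that: of the steps counted, eight of ten or more bear that out. With nothing added this step's barriers at B3LYP/def2-SVP and at B3LYP-D3(BJ)/def2-SVP lie 6.1 kcal/mol apart; the sum with the median, 75.2 kcal/mol, is 0.6 kcal/mol off, within the allowance. This step is one of the 72 steps counted.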